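On the board we write `C/[CH:7]=[C:4](\C)[O:6][C:2]#[N:3]>>C[CH:7]([N+:3]#[C-:2])[C:4](C)=[O:6]` and, beside it, `C[CH:11]=[CH2:1].N=[C:8]=[O:10]>>[H]/N=[C:8]1\[O:10][CH:11](C)[CH2:1]1`; these are the first reaction and the second reaction, in that order.

Let us take the first reaction and read what goes in. One molecule stands on the left, `C/[CH:7]=[C:4](\C)[O:6][C:2]#[N:3]`. Its backbone is a chain of four carbons: a methyl group on C7, a double bond from C7 to C4, and a second methyl group on C4. C7 also carries one hydrogen. C4 carries O6, and O6 carries a cyano group, whose carbon is C2 and whose nitrogen is N3. So we are looking at an alkenyl cyanate: an enol whose oxygen bears a cyano group in place of hydrogen.

On the right stands `C[CH:7]([N+:3]#[C-:2])[C:4](C)=[O:6]`, again one molecule, built from the same atoms. C4 is now a carbonyl carbon with O6 as its oxygen, and it still holds its methyl group. C7 holds its methyl group and its hydrogen, and it now also holds an isocyano group. N3 is the atom attached to C7, with a formal positive charge, and C2 is the terminal carbon, with a formal negative charge. The product is a ketone with an isocyano group on the carbon next to the carbonyl.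

Which bonds change? C7-N3 forms and O6-C2 breaks. C4-O6 rises to a double bond, and C4-C7 drops to a single bond. The cyano group keeps its two atoms and changes the atom by which it is attached: C2 to oxygen on the left, N3 to carbon on the right. At the end we have a carbonyl group and an isocyano group that were absent at the start, and the enol and the cyanate linkage are gone.

All barriers here stand at ωB97M-V/def2-TZVP on geometries from B3LYP-D3(BJ)/def2-SVP in the gas phase; the first reaction's barriers are counted from the minimum at the reactant end of the path, the second's from the separated molecules. A frequency calculation at B3LYP-D3(BJ)/def2-SVP gives the zero-point and thermal terms; the temperature is 298.15 K. All of what comes next belongs to one molecule going over to one molecule, with the cyano group moving from oxygen to carbon. From electronic energy to free energy, the first reaction's barrier in kcal/mol reads 63.8 (electronic energy), 62.1 (zero-point energy added), 61.6 (enthalpy), 62.5 (free energy, harmonic, 1 atm), 62.7 (free energy, low modes after Grimme, 1 M).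

Now the second reaction, where two molecules stand on the left. The one is propene, `C[CH:11]=[CH2:1]`, a three-carbon alkene: C11 carries the methyl group and a double bond to the end carbon C1. The other is isocyanic acid, `N=[C:8]=[O:10]`, a short chain of three heavy atoms. Its nitrogen bears the one hydrogen, and C8 sits in the middle, double-bonded to that nitrogen and to O10.

On the right stands `[H]/N=[C:8]1\[O:10][CH:11](C)[CH2:1]1`, one molecule, and it holds a ring of four atoms: C8, O10, C11 and C1, in that order round the ring. C8 bears an imine group outside the ring, the nitrogen with its hydrogen still on it. C11 bears the methyl group, and C1 is now a methylene group.

Reading the changes, C1-C8 forms and C11-O10 forms. C11-C1 drops to a single bond, and C8-O10 drops to a single bond. Both new bonds join propene to isocyanic acid: the end carbon C1 goes to the central carbon C8, and C11 goes to the oxygen O10. Two bonds form and none breaks. At the saddle point the reacting atoms form a ring of four atoms. At the end we have that ring, with O10 bridging C8 and C11, and the carbon-carbon double bond of propene is gone. Two molecules go in, one comes out, and it carries a ring. The barrier of the second reaction, kind by kind, in kcal/mol: 50.9 (electronic energy), 52.1 (with zero-point energy), 51.0 (enthalpy), 63.0 (free energy, harmonic, 1 atm), 61.4 (free energy, low modes after Grimme, 1 M).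

One molecule stands on the left of the first drawing, two on the left of the second. At 298.15 K a move of the standard state from 1 atm to 1 M takes 1.9 kcal/mol (RT ln 24.46) off a free-energy barrier where two molecules become one saddle point, as in the second reaction; where one species goes in, as in the first reaction, it changes nothing. Apart from the standard state, the last step moves the first reaction's barrier by +0.2 and the second's by +0.3 kcal/mol: the low modes' treatment after Grimme.

Turning to both drawings, two molecules go into the second reaction, one into the first reaction; in neither is a hydrogen among the atoms whose bonds form or break. The first reaction keeps an open chain from left to right, and the second reaction closes a ring. The first reaction has a bond that breaks, and the second reaction has only bonds that form. The first reaction ends with a new carbon-oxygen double bond, and the second reaction gives one up. They also share some features. Both end as one molecule. In both, a carbon-carbon double bond on the left is a single bond on the right, and a new bond reaches a carbon of that double bond.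

Setting the rearranging cyanate beside the addition to propene, in electronic energy the first reaction's barrier is the higher by 12.9 kcal/mol, in free energy (low modes after Grimme, 1 M) by 1.3 kcal/mol: the gap has shrunk by 11.6 kcal/mol. Each drawing has its own bonds, the cyano group shifting on one side and a ring closing on the other, and we walk both along the same ladder. Step by step, the first reaction's barrier less the second's changes by -2.9 with zero-point energy, by +0.6 on the way to enthalpy, by -11.1 on the way to free energy and by +1.8 kcal/mol in the last step: together -11.6 kcal/mol, from +12.9 kcal/mol in electronic energy to +1.3 kcal/mol in free energy (low modes after Grimme, 1 M). Of the four steps the step to free energy moves the gap most; the parts of the step to free energy and of the last step have opposite signs.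

Taking the two drawings again, one molecule on the left of the one and two on the left of the other, from enthalpy to free energy (harmonic, 1 atm) the second reaction's barrier shifts by +12.0 and the first reaction's by +0.9 kcal/mol; 11.1 kcal/mol lies between the two steps, and the higher one is the second reaction's.

One molecule goes in on the cyanate side, and at its saddle point it is still one structure, with C7-N3 forming and O6-C2 breaking inside it. The first reaction's step from enthalpy to free energy (harmonic, 1 atm), +0.9 kcal/mol, by its parts: 0.0 from translation, +0.2 from rotation, +0.7 kcal/mol from vibrations. Propene and isocyanic acid, two molecules, are one structure at their saddle point, with C1-C8 and C11-O10 forming between them. The second reaction's step from enthalpy to free energy (harmonic, 1 atm), +12.0 kcal/mol, by its parts: +10.5 from translation, +4.3 from rotation, -2.8 kcal/mol from vibrations. With the lone cyanate on one side and propene with isocyanic acid on the other, translation and rotation, the motion of whole molecules, move the second reaction's barrier by +14.8 and the first reaction's by +0.2 kcal/mol: in the second reaction the vibrations give back a part of what the lost motion costs. Our pair has two molecules going in on the propene side and one on the cyanate side, and as in 100 of 100 pairs of this kind, the reaction from two molecules has the higher step from enthalpy to free energy. At the saddle point the two partners are one structure: what were free motions of two whole molecules are vibrations of one; that costs entropy, and so free energy at 298.15 K. Returning to the rearranging cyanate and the addition to propene, with zero-point energy the first reaction's barrier changes by -1.7 and the second reaction's by +1.2 kcal/mol: the lower step, by 2.9 kcal/mol, is the first reaction's.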